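`COC[C@@H:9]1[CH2:5][CH:8]=[N:2]1>>COC/[CH:9]=[N:2]/[CH:8]=[CH2:5]`

`Fc1ccc([C@@H:9]2[CH2:5][CH:8]=[N:2]2)cc1>>Fc1ccc(/[CH:9]=[N:2]/[CH:8]=[CH2:5])cc1`

The two reactions shown share their class: either one, taken from left to right as drawn, is a four-electron ring opening of a 1-azetine.

What stays the same in both reactions is the set of four atoms that carry the change, C5, C8, N2 and C9. Each left-hand side is a four-membered ring with one nitrogen and three carbons. Its bonds are C5-C9, C5-C8, N2-C9 and the double bond C8-N2. Each right-hand side is an open chain with these atoms in the sequence C9, N2, C8, C5. C5-C9 breaks, and with it the ring is lost. N2-C9 rises to a double bond, C5-C8 rises to a double bond, and C8-N2 drops to a single bond. C5 is a methylene end on the right-hand side.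

The one group that is changed stands on C9: a methoxymethyl group in the methoxymethyl member and a 4-fluorophenyl group in the 4-fluorophenyl member. On each left-hand side C9 is the ring carbon between N2 and C5, and a stereocentre. On each right-hand side C9 is the carbon of the double bond to N2. On both sides the group is bonded directly to C9, an atom whose bonds change. In the methoxymethyl member a methylene carbon links C9 to the oxygen. In the 4-fluorophenyl member a carbon of the benzene ring is bonded to C9, and the fluorine stands para to that carbon.

In the solvent model no structure is relaxed again: reactants and products stand as optimised in the gas phase; lower means further towards the negative; at 1.0 kcal/mol or less apart, two reaction energies are too close to call; only the medium changes; the reaction energies stay electronic and at B3LYP-D3(BJ)/def2-SVP; both reaction energies are defined alike: the difference between the reactant and the product, each at its lowest located minimum, with the left-hand side subtracted.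

Taken in the gas phase, the reaction energy is -8.6 kcal/mol in the methoxymethyl member's case and -16.2 kcal/mol in the 4-fluorophenyl member's, so that the 4-fluorophenyl member lies 7.6 kcal/mol lower.

The reaction energies in a conductor-like polarizable continuum model of acetonitrile are -7.7 kcal/mol (the methoxymethyl member) and -15.3 kcal/mol (the 4-fluorophenyl member): a difference of 7.6 kcal/mol, and the 4-fluorophenyl member lies lower.

The difference, the 4-fluorophenyl member's reaction energy less the methoxymethyl member's, is what a formal exchange would cost or give: the 4-fluorophenyl member's reaction forwards together with the methoxymethyl member's backwards.

The step from the gas phase to the conductor-like model of acetonitrile changes the reaction energy of the methoxymethyl member by +0.9 kcal/mol and that of the 4-fluorophenyl member by +0.9 kcal/mol: the difference stays at -7.6 kcal/mol, the same to the tenth.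

The count for this class covers 313 pairs built from 264 reactions: the median shift of a reaction energy is 0.9 kcal/mol in size, the median change of a difference 0.4 kcal/mol; eight in ten differences change by 0.8 kcal/mol or less; a lower member can be named in the gas phase in 232 pairs: in the conductor-like model of acetonitrile the same member is lower in 218, the other in none, and the call is too close in 14; this pair is part of that count.

In the case of one more pair from this class, take the difference as it stands in the gas phase and use that value in the conductor-like model of acetonitrile: eight pairs out of ten stay within 0.8 kcal/mol; the ranking is kept in 218 of 232 ranked pairs; one reaction energy alone shifts by 0.9 kcal/mol in the median, at least double the 0.4 kcal/mol of a difference; what is measured is the change of medium, not the error of the continuum model.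

In this pair the difference is the same to the tenth at both settings, within the rule's 0.8 kcal/mol; the ranking is the same both times: the 4-fluorophenyl member lies lower in the gas phase and in the conductor-like model of acetonitrile.

How often such an estimate holds was counted on some computed cases of the class; for further cases it may hold less often.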